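`Oc1n[cH:2][cH:3][nH:9]1`

What does an amino group on C2 do to a hydrogen shift that ends on that very carbon?

The hydrogen member is `Oc1n[cH:2][cH:3][nH:9]1>>OC1=N[CH2:2][C-:3]=[NH+:9]1`. H3 leaves C3 and arrives at the neighbouring ring carbon C2. C2-H3 forms, C3-H3 breaks, and the three atoms C2, C3 and H3 make up the ring of the transition state. The product is drawn with a negative formal charge on C3 and a positive one on N9.

The amino member is `N[c:2]1nc(O)[nH:9][cH:3]1>>N[C@H:2]1N=C(O)[NH+:9]=[C-:3]1`. The only change is the amino group in place of the hydrogen on C2. It sits directly on an atom that receives a new bond, and next to the atom that gives H3 away. How high is each barrier? How far has each bond come at the top? Where does the charge sit?

The barrier is the opening question. Here energies are given in electronic energy at ωB97M-V/def2-TZVP//B3LYP-D3(BJ)/def2-SVP in the gas phase, unless something else is named, and a barrier is counted from the minimum at the reactant end of the path. At this level of theory, the barrier of the amino member and that of the hydrogen member lie 0.3 kcal/mol apart, which counts as about the same.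

Now the transition states, bond by bond. For what follows, charges are IAO charges and bond orders are Wiberg bond orders in the IAO basis, at B3LYP-D3(BJ)/def2-SVP. The amino group stands on C2. How far has the bond to C2 come? The calculation finds that the share of its change in bond order that C2-H3 has made at the transition state of the amino member, 64%, is larger than that at the transition state of the hydrogen member, 55%.

What of the bond that H3 gives up? For this bond the calculation gives that the share of its change in bond order that C3-H3 has made at the transition state of the amino member, 69%, is larger than that at the transition state of the hydrogen member, 60%.

Which of the two bonds is further along within each member? At this level C3-H3 and C2-H3 are about equally far along at the transition state of the hydrogen member, and at the transition state of the amino member, C3-H3 and C2-H3 are about equally far along.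

Where along the path does each saddle point lie? By the calculated bond orders, the transition state of the hydrogen member is central, while the transition state of the amino member is late.

Next come the charges on the three reacting atoms. The substituted carbon is asked about at the start: the model gives that the charge on C2 at the transition state of the amino member, 0.15 e, is more positive than that at the transition state of the hydrogen member, -0.08 e. For the carbon that H3 departs from, the calculation finds that the charge on C3 at the transition state of the hydrogen member, -0.27 e, and that at the transition state of the amino member, -0.27 e, are about the same. For the migrating hydrogen itself, at this level the charge on H3 at the transition state of the hydrogen member, 0.22 e, is more positive than that at the transition state of the amino member, 0.17 e.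

Where does the step end in energy? According to the calculation, the reaction energy in electronic energy between the minima at the two ends of the path at ωB97M-V/def2-TZVP//B3LYP-D3(BJ)/def2-SVP in the gas phase for the amino member, 48.9 kcal/mol, is higher than that for the hydrogen member, 43.3 kcal/mol.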